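The drawn structures come first: `c12c(Nc3cc(ccc3)C#C)ncnc2ccc(c1)S(n1cc(/[CH:4]=[CH:3]/C(=O)NO)cc1)(=O)=O.[CH:8]1=[CH:2][CH:7]=[CH:9]C1>>[C@@H:3]1(C(=O)NO)[C@H:8]2[CH:2]=[CH:7][C@@H:9]([C@H:4]1c1ccn(S(c3ccc4c(c(Nc5cccc(c5)C#C)ncn4)c3)(=O)=O)c1)C2`. In kind, the step is a Diels-Alder reaction.

What can be read off the drawing? In the substrate, C4 and C3 are joined by a double bond. C3 bears the carbonyl group, and C4 bears a ring whose nitrogen carries the sulfonyl group. In the cyclopentadiene, C9-C7 and C2-C8 are double bonds, and C7 and C2 are joined by a single bond. In the product, C4-C9 and C3-C8 are new bonds, C7-C2 is a double bond, and C4-C3, C9-C7 and C2-C8 are single bonds.

The drawing leaves two things open: how high the barrier is, and how long the new bonds are at the transition state. What could be argued before any calculation? The forecaster saw the drawings, the changing bonds, the method and the questions, but no number. The forecaster judged the alkene only moderately activated. It reasoned that the carbonyl on C3 should lower the acceptor orbital and polarize the alkene, making C4 the more electrophilic end. It also reasoned that the ring on C4 would stay somewhat electron-rich despite the sulfonyl group and would weaken that acceptor character by donation. It expected a barrier somewhat above that of cyclopentadiene with an acrylate. The forecaster thought that counting from the associated partners would add to this, because their contacts would be partly given up. Some of those contacts should persist at the saddle point.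

For the lengths, the forecaster reasoned that the carbon remote from the carbonyl should bond sooner. It expected C4-C9 to be shorter than C3-C8 in the transition structure. The forecaster argued that the difference should be milder than in an unsubstituted acrylic dienophile, because the ring on C4 should hinder that end and stabilize developing charge or radical character there.

What kind of numbers can test this? Behind coordinates and energies stands the neural network potential OrbMol v2. The potential was fitted to ωB97M-V with def2-TZVPD. Energies and geometries both carry a correction from a small network trained on like steps at the potential's target DFT level. Counting starts at the two partners' complex, with gas-phase electronic energy.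

How high is the climb? The step needs a barrier of 23.0 kcal/mol. The blind forecast of 22.0 kcal/mol for the barrier was 1.0 kcal/mol too low. One conformer and arrangement of the partners was followed, and a lower one may exist.

And the balance of the step? The calculation reports an energy change of -18.3 kcal/mol between the minima at either end.

The next question needs a yardstick: the charges and the Wiberg bond orders are those of GFN2-xTB. How far have the bonds changed at the transition state? The forming bonds show a bond order of 0.35 for C4-C9 at the saddle and a bond order of 0.29 for C3-C8. The alkene bond has a bond order of 1.42 for C4-C3. In the ring of the cyclopentadiene, the computation gives a bond order of 1.44 for C9-C7, a bond order of 1.47 for C2-C8 and a bond order of 1.41 for C7-C2.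

Bond orders are one measure, so what do the distances say? For scale, the computed structures have C4-C9 at 1.57 Å at the path's product end and a C3-C8 distance of 1.57 Å at the product end of the path.

Now the saddle point itself, one bond at a time. Take the bond at C4: the computed structure shows a C4-C9 length of 2.14 Å at the transition state. The guess of 2.13 Å for C4-C9 lay 0.01 Å too short.

And the bond at C3? C4-C9 at the saddle point, 2.14 Å, is shorter than C3-C8, 2.26 Å. The blind forecast of 2.31 Å for C3-C8 at the transition state came out 0.05 Å too long. The carbonyl group on the alkene lies away from the diene (exo), and the other approach is not told here.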